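Which bonds have to be made and broken in this step? Here it is as drawn, with the reacting atoms labelled: `[H]/[N:4]=[CH:7]\C=C.[OH:1][CH2:3][CH3:2]>>[O:1]=[CH2:3].C=C[CH:7]([NH2:4])[CH3:2]`. Steps of two public data sets, computed anew, with the same pattern of forming, breaking and order-changing bonds between the same elements make up its class.

Start with the bonds to be made: C2-C7 and H1-N4. The two to be broken are C3-C2 and O1-H1. Beside these four, two bonds change their order: C7-N4 drops to a single bond, and C3-O1 rises to a double bond.

What are the two molecules? The first, `[H]/[N:4]=[CH:7]\C=C`, is the imine of propenal. N4 is double-bonded to C7 and carries one hydrogen, which has no label and stays on N4 throughout. C7 carries one hydrogen and a vinyl group. The second, `[CH3:2][CH2:3][OH:1]`, is ethanol. Its oxygen, O1, carries H1 and is bonded to C3, a methylene carbon with two hydrogens. C2 is the methyl carbon attached to C3.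

Where does each atom go? H1 passes from O1 to N4, and the methyl group with C2 passes from C3 to C7. The vinyl group on C7 appears on neither list of changes and is drawn alike on both sides. At the saddle point the reacting atoms form a ring of six atoms; follow it round from O1 through H1, N4, C7 and C2 to C3.

And what comes out? One product is formaldehyde, `C=O`, with its new carbon-oxygen double bond. The other is the amine `C=C[CH:7]([CH3:2])[NH2:4]`, where C7 now bears a methyl group, a vinyl group, a hydrogen and an amino group, and N4 bears two hydrogens.

Both barriers are electronic energies in the gas phase, counted from the separated molecules, on geometries from B3LYP-D3(BJ)/def2-SVP. +0.1 kcal/mol: by so much this step's barrier moves from M06-2X/def2-TZVP, 66.5 kcal/mol, to ωB97M-V/def2-TZVP, 66.6 kcal/mol. The class's own record, 130 steps computed alike: a median move of +0.6 kcal/mol, eight of ten from -0.6 kcal/mol to +1.4 kcal/mol: this step lies inside that span. In eight of ten or more of these steps the class's median, added to the barrier at M06-2X/def2-TZVP, gave the barrier at ωB97M-V/def2-TZVP to within 1.2 kcal/mol: on a next step of the class computed alike allow for that much. For this step too the sum came within the allowance: 67.1 kcal/mol, 0.5 kcal/mol from its barrier at ωB97M-V/def2-TZVP; taken as it is, the barrier at M06-2X/def2-TZVP misses that at ωB97M-V/def2-TZVP by 0.1 kcal/mol; this step is itself among the 130 steps counted.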